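The step under discussion is drawn as `O=C(C(F)(F)F)[C:1]1([C:8](=[O:6])[N-:3][Cl:7])CC1>>O=C(C(F)(F)F)[C:1]1([N:3]=[C:8]=[O:6])CC1.[Cl-:7]`. The reactant holds a three-membered carbon ring. One ring carbon, C1, carries a trifluoroacetyl group and a second carbonyl carbon, C8. C8 bears O6 and N3, and N3 carries the formal negative charge and the chlorine atom Cl7. The step drawn here, read from left to right, is a Hofmann rearrangement of an N-haloamide anion to an isocyanate and a halide ion. As drawn, C1-N3 forms, while C1-C8 and N3-Cl7 break, and the chlorine departs as a free chloride ion. C8-N3 rises to a double bond in the product.

Several questions are open at this point. Does one saddle point carry all of these changes, or does the path pass through an intermediate? Does N3-Cl7 give way while C1 is still held by C8, or does C1 reach N3 with the chlorine still attached? Where does the negative charge go?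

On the first question, the path has a single stage. The transition state, with a single imaginary frequency of 501i cm-1, has C1-N3 at 1.97 Å and C1-C8 at 1.67 Å and N3-Cl7 at 2.44 Å at the transition state. For comparison, the optimised reactant has C1-C8 measuring 1.54 Å at the reactant end of the path and N3-Cl7 measuring 1.80 Å.

To say how far each bond has come, a measure is needed: by bond order is meant the Wiberg bond order in the IAO basis, by charge the IAO charge, at B3LYP-D3(BJ)/ma-def2-SVP (with p functions on hydrogen). N3-Cl7 has made 66% of its change in bond order at the transition state, C1-N3 has made 31% of its change in bond order, and C1-C8 has made 34% of its change in bond order. As for the sequence, along the path N3-Cl7 changes before C1-N3, and along the path N3-Cl7 changes before C1-C8. This is a central transition state, and on average the three forming and breaking bonds stand at 44% of their change in bond order at the transition state.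

The charge can now be traced to the atoms. The calculation places Cl7 with a charge of -0.12 e at the reactant end of the path and Cl7 with a charge of -0.73 e at the transition state. Beside these stand N3 with a charge of -0.52 e at the reactant end of the path and N3 with a charge of -0.31 e at the transition state.

How high is the climb to this structure? Unless something else is named, an energy here is an electronic energy at ωB97M-V/def2-TZVP on geometries from B3LYP-D3(BJ)/ma-def2-SVP (with p functions on hydrogen) in a conductor-like polarizable continuum model of water and a barrier is counted from the minimum at the reactant end of the path; the geometries were optimised in that medium too. The calculation gives a barrier of 24.2 kcal/mol at ωB97M-V/def2-TZVP//B3LYP-D3(BJ)/ma-def2-SVP (with p functions on hydrogen) in a conductor-like polarizable continuum model of water, in electronic energy, above the minimum at the reactant end of the path. And where does the step end? Its end point comes with a -35.1 kcal/mol reaction energy at ωB97M-V/def2-TZVP//B3LYP-D3(BJ)/ma-def2-SVP (with p functions on hydrogen) in a conductor-like polarizable continuum model of water, in electronic energy, between the minima at the two ends of the path.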